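`C[C:2](C)=[N:3][CH:1](C)C.[NH:4]=[CH2:9]`

Six atoms, C1, N3, C2, C9, N4 and H1, make up the ring in which the bonds change at the saddle point of the step `C[C:2](C)=[N:3][CH:1](C)C.[NH:4]=[CH2:9]>>C[C:2](C)([N:3]=[C:1](C)C)[CH2:9][NH2:4]`. On the left, two methyl groups stand on C2, which carries a double bond to N3; N3 is joined to C1, and C1 bears two methyl groups and H1. The partner carries a carbon-nitrogen double bond, C9 to N4. On the right, C2-C9 is a new bond, and H1 has passed from carbon to nitrogen: N4-H1 forms and C1-H1 breaks. In the same step, C1-N3 rises to a double bond, while C2-N3 and C9-N4 each drop to a single bond. The saddle point and the minima on both sides were optimised at B3LYP-D3(BJ)/def2-SVP, and every other level in this discussion is a single point on those geometries. This case concerns that one saddle point alone. Two questions are open: how high is the barrier at each level, and how far apart do the numbers lie? Energies are given in electronic energy at B3LYP-D3(BJ)/def2-SVP in the gas phase, unless something else is named, and a barrier is counted from the separated molecules. The optimisation level itself yields a 25.9 kcal/mol barrier in electronic energy above the separated molecules at B3LYP-D3(BJ)/def2-SVP in the gas phase. The first of the single points yields a 33.2 kcal/mol barrier in electronic energy above the separated molecules at M06-2X/def2-TZVP//B3LYP-D3(BJ)/def2-SVP in the gas phase. Put as a shift, in electronic energy in the gas phase, the change from B3LYP-D3(BJ)/def2-SVP to M06-2X/def2-TZVP//B3LYP-D3(BJ)/def2-SVP raises the barrier, counted from the separated molecules, by 7.3 kcal/mol. The second single point yields a 35.7 kcal/mol barrier in electronic energy above the separated molecules at ωB97M-V/def2-TZVP//B3LYP-D3(BJ)/def2-SVP in the gas phase. Put the same way, in electronic energy in the gas phase, the change from B3LYP-D3(BJ)/def2-SVP to ωB97M-V/def2-TZVP//B3LYP-D3(BJ)/def2-SVP raises the barrier, counted from the separated molecules, by 9.8 kcal/mol.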